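Look at the groups on the reacting atoms, as drawn in `[H]/N=[CH:2]/[N:7](C)[C:6](O)=[O:4]>>[H]/N=[CH:2]/[O:4]/[C:6](O)=[N:7]/C`: N7 carries a methyl group, C6 a hydroxyl group, and C2 a hydrogen and a doubly bonded nitrogen that bears a hydrogen of its own. A carbon-oxygen bond forms, a carbon-nitrogen bond breaks, a carbon-nitrogen single bond becomes a double bond and a carbon-oxygen double bond becomes a single bond: this pattern the step shares with the other members of its class, steps that start from one molecule, all from two public data sets, all recomputed at one level. Of a structure only the changing bonds, and which of them have an atom in common, decide on membership; 10 non-hydrogen atoms is the largest member's size. What is the reactant, then? It is one open-chain molecule in which N7 holds C2, C6 and the methyl carbon by single bonds. C6 is the carbon of an acid group, with a double bond to O4 beside its hydroxyl group. Which atom takes up C2 in this step? It is O4, three bonds from C2 along the chain C2, N7, C6, O4. C2-O4 forms and N7-C2 breaks. N7-C6 rises to a double bond, and C6-O4 drops to a single bond. At the saddle point, C2, N7, C6 and O4 form a ring of four atoms. And the product? It is again one open-chain molecule, and what is new in it is O4, now a bridge between C2 and C6 through two single bonds, and N7, now doubly bonded to C6 and bearing the methyl group on its other side. Measured from the minimum at the reactant end of the path, the two barriers share one level, B3LYP-D3(BJ)/def2-SVP in the gas phase, which also gave geometries and harmonic frequencies; in this class one molecule passes through the saddle point. The zero-point energy is the vibrational energy left at absolute zero; the saddle point's share less the starting point's is added to the electronic barrier. A correction of -2.5 kcal/mol leads from this step's barrier of 62.9 kcal/mol in electronic energy to 60.4 kcal/mol with zero-point energy. Over 111 counted steps of the class: a median correction of -2.5 kcal/mol, -2.8 kcal/mol to -1.6 kcal/mol for four in five; this step's correction lies inside that range. To estimate a further step of this class, take 2.5 kcal/mol off its electronic barrier and expect to be within 0.9 kcal/mol, as for at least four in five counted steps. Applied here the rule yields 60.4 kcal/mol, the calculation 60.4 kcal/mol; that leaves 0.0 kcal/mol, which is inside the margin.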